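`C/[C:5](CC#N)=[S+:6]\[O-:1].FC(F)(F)[C:7]#[CH:8]`

The ring in which the bonds change has five atoms, C5, S6, O1, C7 and C8, and all five are reacting atoms. Three of them come from the sulfine `C/C(CC#N)=[S+]\[O-]`, labelled `C/[C:5](CC#N)=[S+:6]\[O-:1]`. Here C5 is double-bonded to S6, and S6 carries O1; as drawn, S6 has the formal plus charge and O1 the formal minus charge. C5 has two groups of its own, a methyl group and a cyanomethyl group. As drawn, the cyanomethyl group stands trans to O1 and the methyl group cis to it. The cyano group is attached through the methylene carbon, so its two atoms stay outside the ring.

The remaining two ring atoms come from trifluoropropyne `C#CC(F)(F)F`, labelled `FC(F)(F)[C:7]#[CH:8]`, a terminal alkyne. C7 bears the trifluoromethyl group and C8 bears the hydrogen.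

Two bonds form in the same step: C5-C8 forms, joining the sulfine's carbon to the terminal alkyne carbon, and O1-C7 forms, joining the oxygen to the carbon with the trifluoromethyl group. C5-S6 drops to a single bond, and the triple bond C8-C7 drops to a double bond.

The product is `C[C@]1(CC#N)C=C(C(F)(F)F)OS1`, labelled `C[C@@:5]1(CC#N)[S:6][O:1][C:7](C(F)(F)F)=[CH:8]1`, a neutral five-membered ring with sulfur and oxygen as neighbours and no formal charges. Going round it: C5, S6, O1, C7, C8, and back to C5. C5 is now a saturated stereocentre, bonded to S6 and C8, and it still holds the methyl and cyanomethyl groups. C7 holds the trifluoromethyl group and is bonded to O1. C8 keeps its hydrogen and is the other end of the ring's one carbon-carbon double bond.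

A card of this reaction's class is counted over 43 reactions that we have computed ourselves, each with a path that joins its two ends; each is, as drawn, a 1,3-dipolar cycloaddition of a sulfine (a thiocarbonyl oxide) to an alkyne; all of them are computed here along the path that bonds the substituted carbon of the alkyne to the oxygen end of the dipole, and vary in the group trans to the oxygen on the thiocarbonyl S-oxide's methyl-bearing carbon and in the group on the triple bond. A barrier counts from the separated molecules; all energies are electronic, at ωB97M-V/def2-TZVP//B3LYP-D3(BJ)/def2-SVP in the gas phase. The card's barriers have a median of 21.2 kcal/mol; eight of ten lie between 18.5 kcal/mol and 23.8 kcal/mol. How far such an estimate carries, the members show: left out in turn and given the median of the others, they are missed by 1.7 kcal/mol on the mean; for 60% of them the estimate lies within two kcal/mol. This reaction's own estimate, made without it, is 21.0 kcal/mol. Computed for this reaction itself, the barrier is 21.9 kcal/mol. This barrier lies inside the span in which eight of ten of the card's barriers lie. The estimate came out 0.9 kcal/mol too low, a miss smaller than the card's mean error of 1.7 kcal/mol. At the saddle point, C5-C8: between 2.06 Å and 2.26 Å in eight of ten of the card's reactions, 2.11 Å by the card's estimate, 2.25 Å in the calculation; O1-C7: between 2.08 Å and 2.44 Å in eight of ten of the card's reactions, 2.28 Å by the card's estimate, 2.11 Å in the calculation. The saddle point is early, judged by how far the bond changes have come.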